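How high is the barrier for this palladium step? Turn to the drawing and read it with me: `[Pd+:4]<-1(<-[P:3](C)(CC[P:6]1(C)C)C)[CH2:1][CH2:5]c1cnc2O[C@H](CCN3CCC3)CN(C)C(=O)c2c1>>[PdH+:4]<-1<-2(<-[P:6](C)(C)CC[P:3]1(C)C)<-[CH2:1]=[CH:5]2c1cc2C(N(C[C@H](Oc2nc1)CCN1CCC1)C)=O`. The step is the loss of a beta hydrogen from a cationic palladium alkyl to the metal. Arrows mark atoms through which ligands lend electrons to the metal, and arrows from neighbouring carbons stand for one side-on hold. Where do the numbers in this account come from? Behind both geometries and energies stands OrbMol v2, a neural network potential. Now, what sits on the metal? At the start Pd4 carries bis(dimethylphosphino)ethane. C1 is a methylene carbon bonded to Pd4 and to C5, and C5 carries H5 along with a pyridine ring. That pyridine is fused to a second ring holding an amide and an ether oxygen, and a side chain on that second ring ends in an azetidine. The complex holds a single positive charge in all, and the counterion was left out. As drawn, Pd4-H5 forms, and C5-H5 breaks; C5 joins Pd4 as part of the bound alkene. At the start H5 and C5 are held by Pd4 in an agostic contact, which the drawing omits.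

A forecaster saw the drawing, the type of step and a note on the start, and no number. The forecaster reasoned that much of the cost of elimination was already paid, with the C5-H5 bond leaning into the vacant site on Pd4, and that only a short slide of H5 onto the metal remained while C1 and C5 grew into a side-on alkene. The positive charge made palladium strongly electron-seeking, which favoured the transfer, and the compact, strongly donating diphosphine seemed unlikely to crowd the site or force a distortion. Against that, the forecaster weighed the price of placing the new hydride opposite a phosphorus and the stabilisation of the agostic start. The ring on C5 promised a little help by conjugating with the forming alkene, yet its electron-poor character weakened donation to the metal and it hindered C5 somewhat, while the distant amide ring and azetidine were judged spectators. The forecaster therefore settled on a small barrier and a fairly late saddle point, with the palladium hydride bond well developed and C5-H5 clearly broken but still in contact.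

Now for the calculation. OrbMol v2 aims to copy ωB97M-V/def2-TZVPD; a small network trained at this level on similar steps corrected its electronic energies. What, then, does the barrier come to? Energies are gas-phase electronic energy, measured from the starting form. The step demands a climb of 5.1 kcal/mol to the saddle point. The path began from one initial conformer. The guess for the barrier, 5.0 kcal/mol, ended up 0.1 kcal/mol too low. The end minus the start comes to 0.2 kcal/mol, and the two count as level. Zero-point energy is left out of the electronic energies, and a hydrogen moves in this step.

How far has the hydrogen travelled? C5-H5 goes from 1.17 Å at the outset to 1.68 Å at the top. The guess for C5-H5 at the transition state, 1.52 Å, ended up 0.16 Å too short. Pd4-H5 is 1.60 Å at the top and 1.57 Å at the finish. The guess for Pd4-H5 at the saddle point, 1.62 Å, ended up 0.02 Å too long. What happens to the carbons on the metal? Pd4-C5 runs from 2.37 Å at the outset to 2.27 Å at the top. At the outset Pd4-C1 is 2.03 Å, at the top 2.14 Å, at the finish 2.32 Å. At the outset C1-C5 is 1.51 Å, at the top 1.41 Å, at the finish 1.36 Å. And the phosphorus atoms of the chelate? Pd4-P6 goes from 2.36 Å at the outset to 2.29 Å at the top and to 2.23 Å at the finish. Pd4-P3 is 2.24 Å at the outset, 2.32 Å at the top and 2.37 Å at the finish. On Pd4, C1 lies opposite P6 at the start and the former H5 opposite P3 at the end; forms with the ligands rearranged were left out. Only this one step of the cycle was computed.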